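In the step `COC(=O)[C:2]1=[CH:7][C@@H:1]2C[C@H](Br)[C@H:9]1[O:4][C:5]2=O>>COC(=O)[C:2]1=[CH:9][C@@H](Br)C[CH:1]=[CH:7]1.O=[C:5]=[O:4]`, two bonds have to break, C1-C5 and C9-O4, and none has to be made between atoms that were apart. The other changes lie among atoms already joined: C1-C7 rises to a double bond, C2-C9 rises to a double bond, C7-C2 drops to a single bond, and O4-C5 rises to a double bond in the carbon dioxide that leaves.

The drawn reactant shows where these bonds lie. C1 and C9 are the two carbons shared by its rings, and three bridges of two atoms each run between them. One bridge is C7 and C2, joined by a double bond, with the ester group on C2. Another is C5 and O4, with a carbonyl oxygen on C5. The third is a methylene group on C1 and a bromine-bearing carbon on C9. Breaking the two bonds removes the bridge of C5 and O4, and the six-membered ring that remains holds C1, C7, C2, C9 and the two carbons of the third bridge. As drawn, from left to right, this step is a retro-Diels-Alder loss of carbon dioxide from the bicyclic adduct of a 2-pyrone and an alkene.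

The saddle point and the minima on both sides were optimised at B3LYP-D3(BJ)/def2-SVP, and every other level in this discussion is a single point on those geometries. How high does this saddle point stand, and how far does that number differ from level to level? And what is the energy between the two sides? What follows is electronic energy at B3LYP-D3(BJ)/def2-SVP in the gas phase, with each barrier counted from the reactant at its lowest located minimum, wherever nothing else is named.

Taking the basis set alone, going from B3LYP-D3(BJ)/def2-SVP to B3LYP-D3(BJ)/def2-TZVP//B3LYP-D3(BJ)/def2-SVP, in electronic energy in the gas phase, lowers the barrier, counted from the reactant at its lowest located minimum, by 2.8 kcal/mol. With the basis set of the geometry's level kept and another functional in its place, going from B3LYP-D3(BJ)/def2-SVP to PBE0-D3(BJ)/def2-SVP//B3LYP-D3(BJ)/def2-SVP, in electronic energy in the gas phase, raises the barrier, counted from the reactant at its lowest located minimum, by 5.5 kcal/mol. The two remaining levels differ from the geometry's own in both functional and basis set. For the first of them, going from B3LYP-D3(BJ)/def2-SVP to M06-2X/6-31G(d)//B3LYP-D3(BJ)/def2-SVP, in electronic energy in the gas phase, raises the barrier, counted from the reactant at its lowest located minimum, by 9.3 kcal/mol. For the second, going from B3LYP-D3(BJ)/def2-SVP to ωB97M-V/def2-TZVP//B3LYP-D3(BJ)/def2-SVP, in electronic energy in the gas phase, raises the barrier, counted from the reactant at its lowest located minimum, by 7.1 kcal/mol.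

The barriers themselves come in the same order of levels, and in the calculation the series opens with a 31.3 kcal/mol barrier in electronic energy above the reactant at its lowest located minimum at B3LYP-D3(BJ)/def2-SVP in the gas phase. Then stands a 28.5 kcal/mol barrier in electronic energy above the reactant at its lowest located minimum at B3LYP-D3(BJ)/def2-TZVP//B3LYP-D3(BJ)/def2-SVP in the gas phase. Next comes a 36.8 kcal/mol barrier in electronic energy above the reactant at its lowest located minimum at PBE0-D3(BJ)/def2-SVP//B3LYP-D3(BJ)/def2-SVP in the gas phase. The series continues with a 40.6 kcal/mol barrier in electronic energy above the reactant at its lowest located minimum at M06-2X/6-31G(d)//B3LYP-D3(BJ)/def2-SVP in the gas phase, and it closes with a 38.4 kcal/mol barrier in electronic energy above the reactant at its lowest located minimum at ωB97M-V/def2-TZVP//B3LYP-D3(BJ)/def2-SVP in the gas phase.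

Now the two ends of the path, the bicyclic reactant on one side, the six-membered ring and carbon dioxide on the other. The computed step has a reaction energy that comes to -5.9 kcal/mol in electronic energy between the separate, relaxed molecules of the two sides at B3LYP-D3(BJ)/def2-SVP in the gas phase. Beside it stands a reaction energy that comes to -12.3 kcal/mol in electronic energy between the separate, relaxed molecules of the two sides at B3LYP-D3(BJ)/def2-TZVP//B3LYP-D3(BJ)/def2-SVP in the gas phase. Next comes a reaction energy that comes to 1.6 kcal/mol in electronic energy between the separate, relaxed molecules of the two sides at PBE0-D3(BJ)/def2-SVP//B3LYP-D3(BJ)/def2-SVP in the gas phase. Then there is a reaction energy that comes to 0.3 kcal/mol in electronic energy between the separate, relaxed molecules of the two sides at M06-2X/6-31G(d)//B3LYP-D3(BJ)/def2-SVP in the gas phase. The series closes with a reaction energy that comes to -3.6 kcal/mol in electronic energy between the separate, relaxed molecules of the two sides at ωB97M-V/def2-TZVP//B3LYP-D3(BJ)/def2-SVP in the gas phase.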